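`C[C@H:1]1[C:6](=[O:2])[CH2:9][CH:5]=[C:4]1C(F)(F)F`

Let us stand at the board and read the ring slowly, group by group. C1 carries a methyl group and one hydrogen. Its neighbour C4 bears the trifluoromethyl group. C6 is the carbonyl carbon, with O2 on it, and C6 stands between C1 and the methylene carbon C9. C5 carries one hydrogen, is joined to C9 and is doubly bonded to C4. The ring as drawn has five members. Here is the whole step, with the reacting atoms labelled: `C[C@H:1]1[C:6](=[O:2])[CH2:9][CH:5]=[C:4]1C(F)(F)F>>C/[CH:1]=[C:4](\C(F)(F)F)[CH:5]=[CH2:9].[C-:6]#[O+:2]`.

The step drawn here, read from left to right, is a cheletropic loss of carbon monoxide from a cyclic ketone to a diene.

Now we read off what has to change. Two bonds break, C1-C6 and C9-C6, and C6 is the atom they share. C1-C4 rises to a double bond. C5-C9 rises to a double bond as well, and C4-C5 drops to a single bond. C6 and O2 leave as carbon monoxide, drawn with a triple bond.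

What would one expect from these structures alone? The forecaster reasoned that both breaking bonds would pass their electrons into the same pi system. It concluded that a single transition state should be enough, with no intermediate on the way, and that the path should run in one stage. The two bonds were not expected to be equal, though. The forecaster argued that C1-C6 would be the more substituted bond and the more easily stretched. It reasoned that radical or carbanion character at C1 should find better support from the methyl group and the neighbouring alkene than at the bare methylene carbon C9, though here it was partly mistaken: the methyl group supports a radical but not a carbanion, and C9 is just as allylic as C1. It expected C1-C6 to lengthen ahead of C9-C6, with C9 following C1 in one motion. The forecaster pictured two strong bonds opening while the gain from the new diene and the carbon-oxygen triple bond would arrive only later. It concluded that the transition state should be central. It also guessed a height for the barrier.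

Before we walk along the path, we fix what our numbers mean: barriers are counted from the minimum at the reactant end of the path; unless something else is named they are given in electronic energy, in the gas phase, at B3LYP-D3(BJ)/def2-SVP. Bond orders are Wiberg bond orders in the IAO basis.

We start at the reactant end of the path, and the two bonds to watch are C1-C6 and C9-C6. 1% into the stretch of the path in which the bonds change, the electronic energy at B3LYP-D3(BJ)/def2-SVP in the gas phase stands at 18.8 kcal/mol above the minimum at the reactant end of the path; C1-C6 is 1.60 Å long (bond order 0.89), C9-C6 is 1.58 Å long (0.91).

Next we ask where along this stretch the top of the climb stands. The transition state lies at 52% of the stretch of the path in which the bonds change. The blind forecast that the transition state would be central holds: judged by how far the bond changes have come, the transition state is central.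

How high is that top? The calculation gives a 52.1 kcal/mol barrier in electronic energy above the minimum at the reactant end of the path at B3LYP-D3(BJ)/def2-SVP in the gas phase. Beside it stands a 54.5 kcal/mol barrier in electronic energy above the minimum at the reactant end of the path at ωB97M-V/def2-TZVP//B3LYP-D3(BJ)/def2-SVP in the gas phase. On the height of the barrier, the blind forecast of 48.0 kcal/mol for the barrier in electronic energy above the minimum at the reactant end of the path at B3LYP-D3(BJ)/def2-SVP in the gas phase came out 4.1 kcal/mol too low.

Now to the question we wrote on the board at the start: do the two bonds at C6 go one after the other, or do they go as a pair? We mark for each bond the place where it has come through the middle of its change. C1-C6 reaches half of its change at 47% of the stretch of the path in which the bonds change, and C9-C6 reaches half of its change at 45% of that stretch. The blind forecast that C1-C6 would change before C9-C6 along the path does not hold: along the path C9-C6 and C1-C6 change together. As for the course of the path, the forecast that the path would run in one stage holds: along the path the bonds change in one stage.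

Now we go past the transition state and stop once more. The two bonds to look at again are C1-C6 and C9-C6. 74% into the stretch of the path in which the bonds change, the electronic energy at B3LYP-D3(BJ)/def2-SVP in the gas phase stands at 46.4 kcal/mol above the minimum at the reactant end of the path; C1-C6 is 2.35 Å long (bond order 0.16), C9-C6 is 2.43 Å long (0.14). At 74% of that stretch the path is not yet at its end: the energy there lies 16.6 kcal/mol above the minimum at the product end of the path. The calculation finds a reaction energy of 29.8 kcal/mol in electronic energy between the minima at the two ends of the path at B3LYP-D3(BJ)/def2-SVP in the gas phase.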